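In this case the forecaster had the structures, the bonds that change, the level of theory, the medium and the questions asked; it had no number of the calculation. The step as drawn is `C[Se@@:6](=[O:7])[CH2:3]/[CH:9]=[CH:8]/c1cccc(C(F)(F)F)c1>>C[Se:6][O:7][C@@H:8](c1cccc(C(F)(F)F)c1)[CH:9]=[CH2:3]`. As drawn, from left to right, this step is a [2,3]-sigmatropic rearrangement of an allylic sulfoxide or selenoxide (the Mislow-Evans type). In the reactant, Se6 bears a methyl group, the oxygen O7 and the methylene carbon C3. C3 is joined to C9, and a double bond links C9 to C8, which carries an aryl ring with a trifluoromethyl group at its meta position. In the product, O7 is bonded to both Se6 and C8, and the double bond lies between C9 and the chain end C3. So C8-O7 forms and C3-Se6 breaks, while C9-C3 rises to a double bond, and both C8-C9 and Se6-O7 drop to a single bond. The drawing itself gives neither a barrier nor a length, and these had to be reasoned out from the structures alone.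

The forecaster reasoned that a strongly polarised selenium-oxygen bond, a nucleophilic oxygen and a long, weak carbon-selenium bond would all lower the barrier. It expected an opposing cost from the conjugation of the aryl group with the double bond between C8 and C9, which would be lost in the product. The forecaster judged the influence of the trifluoromethyl group to be small. From that balance the forecaster inferred a single figure for the barrier. The forecaster expected C3-Se6 to stretch beyond a normal single bond, since that bond would start out long. The forecaster pictured C8-O7 as lying between a full bond and a van der Waals contact. It reasoned that making and breaking would be comparably advanced; it concluded that the transition state would be central.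

For what follows, energies are given in electronic energy at ωB97M-V/def2-TZVP//B3LYP-D3(BJ)/def2-SVP in the gas phase and a barrier is counted from the minimum at the reactant end of the path, unless something else is named. The barrier is the first thing to settle, and the step comes out with a barrier of 16.4 kcal/mol at ωB97M-V/def2-TZVP//B3LYP-D3(BJ)/def2-SVP in the gas phase, in electronic energy, above the minimum at the reactant end of the path. The blind forecast of 14.0 kcal/mol for the barrier in electronic energy above the minimum at the reactant end of the path at ωB97M-V/def2-TZVP//B3LYP-D3(BJ)/def2-SVP in the gas phase proved 2.4 kcal/mol too low. Across the step, the calculation gives a -12.3 kcal/mol reaction energy at ωB97M-V/def2-TZVP//B3LYP-D3(BJ)/def2-SVP in the gas phase, in electronic energy, between the minima at the two ends of the path.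

The geometry of the ring is the next question. At the transition state the reacting atoms form a ring of five atoms: Se6, O7, C8, C9 and C3. The saddle point carries a single imaginary frequency of 190i cm-1, and along the path the bonds change in one stage. The bond to selenium starts from a C3-Se6 distance of 2.05 Å at the reactant end of the path and stands at a C3-Se6 distance of 2.60 Å at the transition state. The forecast of 2.45 Å for C3-Se6 proved 0.15 Å too short, which counts as a hit. For the bond being made, the product end shows a C8-O7 distance of 1.43 Å at the product end of the path, and the optimised saddle point shows a C8-O7 distance of 2.11 Å at the transition state. The forecast of 2.05 Å for C8-O7 proved 0.06 Å too short, which counts as a hit.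

Distances alone leave open how far each bond has come, and here by bond order is meant the Wiberg bond order in the IAO basis, by charge the IAO charge, at B3LYP-D3(BJ)/def2-SVP. The two bonds that form and break show C8-O7 with a bond order of 0.32 at the transition state and C3-Se6 with a bond order of 0.34. Along the carbon chain stand C9-C3 with a bond order of 1.50 and C8-C9 with a bond order of 1.40, and the link between selenium and oxygen has Se6-O7 with a bond order of 1.16.

Charges come next, atom by atom. The selenium atom has a charge of 1.07 e on Se6 at the reactant end of the path and a charge of 0.72 e on Se6 at the transition state. The oxygen atom has a charge of -0.86 e on O7 at the reactant end of the path and a charge of -0.72 e on O7 at the transition state. At the two carbon ends of the chain, the calculation places a charge of -0.13 e on C8 at the reactant end of the path and a charge of -0.03 e on C8 at the transition state, then a charge of -0.39 e on C3 at the reactant end of the path and a charge of -0.28 e on C3 at the transition state.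

The progress of the two bonds can be put in percentages. C8-O7 stands at 31% of its change in bond order, and C3-Se6 stands at 56% of its change in bond order. At the transition state, C3-Se6 is further along than C8-O7. By this measure, making and breaking are less evenly advanced than the forecaster expected. On average the two forming and breaking bonds stand at 43% of their change in bond order at the transition state. The motion across the saddle point gives a second measure: C8-O7 makes up 65% of the stretching of the two forming and breaking bonds in the imaginary mode, and C3-Se6 makes up 35% of the stretching of the two forming and breaking bonds in the imaginary mode. As to the position of the transition state on the path, the blind forecast that the transition state would be central holds: the transition state is central.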